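`Br[C:6]([CH:9]=[CH2:4])=[CH2:1].O=[N+]([O-])[CH:8]=[CH2:7]`

Two carbon-carbon bonds have to be made here and no bond is broken outright: C4-C7 forms and C1-C8 forms. The partners are `Br[C:6]([CH:9]=[CH2:4])=[CH2:1]` and `O=[N+]([O-])[CH:8]=[CH2:7]`. In the bromine-bearing molecule C1 and C4 are the two methylene ends; C6 carries the bromine and C9 stands beside it. In the other molecule C8 carries the nitro group and C7 is its methylene end. As the new bonds close, C4-C9 drops to a single bond, C6-C1 drops to a single bond and C7-C8 drops to a single bond, while C9-C6 rises to a double bond. What comes out is `O=[N+]([O-])[C@@H:8]1[CH2:1][C:6](Br)=[CH:9][CH2:4][CH2:7]1`, a ring of six carbon atoms as drawn, with the nitro group on C8 next to C1.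

At the saddle point the reacting atoms form a ring of six, and its shape is endo. Before any energy is quoted, a sceptic has to ask what kind of number it is and from where it is counted. The convention is this: the level is B3LYP-D3(BJ)/def2-SVP in the gas phase and the energies are given in electronic energy, unless something else is named; a barrier is counted from the separated molecules. The saddle point and the minima on both sides were optimised at that level, and every other level named below is a single point on those structures.

How much of a quoted barrier belongs to the step, and how much to the level at which it is evaluated? What does a change of level alone do to it, with the structures left as they are? Take the other level with the same basis set to begin with: set against B3LYP-D3(BJ)/def2-SVP, ωB97X-D/def2-SVP//B3LYP-D3(BJ)/def2-SVP raises the barrier, counted from the separated molecules, by 4.4 kcal/mol, both in electronic energy in the gas phase. And with the second basis set in place? There, set against B3LYP-D3(BJ)/def2-SVP, ωB97X-D/def2-TZVP//B3LYP-D3(BJ)/def2-SVP raises the barrier, counted from the separated molecules, by 8.1 kcal/mol, both in electronic energy in the gas phase.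

A shift says nothing until the heights themselves are known. How high, then, does the saddle point stand at each of the three levels? In the same order of levels, keeping the structures of the saddle point and of the minima on both sides as B3LYP-D3(BJ)/def2-SVP gave them, the barrier in electronic energy above the separated molecules in the gas phase is 9.4 kcal/mol at B3LYP-D3(BJ)/def2-SVP, 13.7 kcal/mol at ωB97X-D/def2-SVP and 17.5 kcal/mol at ωB97X-D/def2-TZVP.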